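What the forecaster could see was a drawing of the partners and a list of the bonds that change; what it could not see was any number of the calculation. The reaction as drawn is `s1nc(-c2[c:5](nc(Cl)c(F)c2)[Cl:4])oc1=O.[O-:3][c:1]1ccc(cc1)F>>c1c(F)c(Cl)n[c:5]([O:3][c:1]2ccc(cc2)F)c1-c1oc(sn1)=O.[Cl-:4]`. In the substrate, C5 carries Cl4 and is bonded to the ring nitrogen. In the 4-fluorophenoxide, O3 carries the negative charge and is bonded to C1. C5-O3 forms, C5-Cl4 breaks, and Cl4 leaves as chloride. The drawing shows an attack of an anion on a halogen-bearing aromatic carbon.

The forecaster reasoned that C5 would be strongly activated. It expected the adjacent ring nitrogen to take up negative charge as the oxygen adds. It also expected the heterocycle ortho to C5 to withdraw further charge. The ring fluorine and the second chlorine should make the ring more electrophilic still. The forecaster judged the 4-fluorophenoxide to be only moderately reactive, since its charge would be delocalised into its own ring. Chloride was expected to be a good leaving group. At the saddle point, the carbon-oxygen bond should be substantially formed and much longer than in the product. The carbon-chlorine bond should be stretched from its length in the reactant. The forecaster reasoned that so electron-poor a ring should give two similar lengths at the transition state. For the barrier, the forecaster reasoned that strong delocalisation of charge would offset the cost of disturbing the aromatic ring.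

A neural network potential named OrbMol v2 provided the energies and geometries. The measure is gas-phase electronic energy, from the partners' complex. For this step the computation finds an 11.7 kcal/mol barrier, and the blind forecast of 10.0 kcal/mol for the barrier came out 1.7 kcal/mol too low. The overall step comes with a reaction energy that comes to -24.0 kcal/mol between the two end minima, where the products stay together as one complex. The start is one located arrangement of the partners, in one conformer, which need not be the lowest.

Turning to the bonds, GFN2-xTB gave charges and Wiberg bond orders. The product has C5-O3 of length 1.36 Å at the product end. The saddle point has a C5-O3 bond order of 0.34 in the transition state. Its optimised geometry shows C5-O3 measuring 1.99 Å at the saddle, and the guess of 1.92 Å for C5-O3 came out 0.07 Å too short. O3 remains bonded to C1 in this structure, which has a C1-O3 bond order of 1.24.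

The leaving chlorine gives the remaining comparison. The reactant has C5-Cl4 at 1.74 Å at the path's reactant end. The saddle point has a C5-Cl4 bond order of 0.97 in the transition structure, and its geometry shows a C5-Cl4 length of 1.76 Å at the transition state. The guess of 1.95 Å for C5-Cl4 ended up 0.19 Å too long. The potential aims to copy ωB97M-V/def2-TZVPD. The energy of the saddle point was lowered by three tenths of a kcal/mol, to match DFT on similar steps.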